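Take a look at what sits on the reacting atoms, because you can read a lot before any energy appears. The reaction as drawn is `CO[c:4]1[cH:8][cH:5]oc(=O)[cH:2]1.C[C:7]#[C:1]C>>CO[C:4]1=[CH:8][C@H:5]2OC(=O)[C@@H:2]1[C:7](C)=[C:1]2C`. Count the ring of `CO[c:4]1[cH:8][cH:5]oc(=O)[cH:2]1`: six atoms, five carbons and one oxygen. C5 carries a hydrogen and is bonded to the ring oxygen. C2 also carries a hydrogen and stands next to the carbonyl carbon on one side and C4 on the other. C4 bears the methoxy group and is bonded to C8. In `C[C:7]#[C:1]C`, C7 and C1 are the two carbons of the triple bond, and each bears a methyl group. Which bonds must form? C2-C7 and C5-C1, two new bonds, and none breaks. These two bonds tie C2 and C5 across the ring, so C7 and C1 become a bridge. In the bicyclic structure on the right, one double bond joins C4 and C8 and another joins C7 and C1.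

The step drawn here, read from left to right, is a Diels-Alder reaction of a 2-pyrone with an alkyne.

What would you expect from the structures alone? The forecaster reasoned that the methoxy group on C4 and the carbonyl group would polarize the ring, with C5 as the more electrophilic end. It expected C5-C1 to change before C2-C7. It pictured a bicyclic skeleton that would have to be largely set up before the new pi system, and it expected the transition state to be central. No intermediate should appear, so the forecaster expected the path to run in one stage. The forecaster judged that the loss of ring conjugation, the bending of the alkyne and a mild activation would fix the barrier.

Now to the calculation. What follows is electronic energy at B3LYP-D3(BJ)/def2-SVP in the gas phase wherever nothing else is named, with each barrier counted from the complex of the two partners. By bond order is meant the Wiberg bond order in the IAO basis.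

Look at C2-C7 and C5-C1: at 2% of the stretch of the path in which the bonds change the electronic energy at B3LYP-D3(BJ)/def2-SVP in the gas phase is 15.9 kcal/mol above the complex of the two partners, with C2-C7 at 2.68 Å (bond order 0.05), C5-C1 at 2.57 Å (0.06).

Where does the transition state lie? The transition state lies at 39% of the stretch of the path in which the bonds change. The blind forecast that the transition state would be central does not hold: the two forming bonds have made 34% of their change in bond order at the transition state, on average: by that measure (under 40% early, over 60% late) it is early; where it lies on the way, in per cent of the stretch, is another measure.

How high is the climb? The calculation gives a barrier of 30.6 kcal/mol in electronic energy above the complex of the two partners at ωB97M-V/def2-TZVP//B3LYP-D3(BJ)/def2-SVP in the gas phase. For the path itself there is a barrier of 28.1 kcal/mol in electronic energy above the complex of the two partners at B3LYP-D3(BJ)/def2-SVP in the gas phase. The blind forecast of 28.0 kcal/mol for the barrier in electronic energy above the complex of the two partners at B3LYP-D3(BJ)/def2-SVP in the gas phase lies 0.1 kcal/mol under the calculated value and counts as a hit.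

Do C5-C1 and C2-C7 change together or one after the other? C5-C1 reaches half of its change at 46% of the stretch of the path in which the bonds change, and C2-C7 reaches half of its change at 54% of that stretch. The blind forecast that C5-C1 would change before C2-C7 along the path has the numbers leaning in its favor: they put C5-C1 ahead, though not by enough on every measure for a firm call.

How many stages does the path have? The forecast that the path would run in one stage holds: the path runs in one stage.

Back to C2-C7 and C5-C1: at 99% of the stretch of the path in which the bonds change the electronic energy at B3LYP-D3(BJ)/def2-SVP in the gas phase is 15.8 kcal/mol below the complex of the two partners, with C2-C7 at 1.66 Å (bond order 0.89), C5-C1 at 1.57 Å (0.94).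

At 99% of that stretch the path is not yet at its end: the energy there lies 13.3 kcal/mol above the minimum at the product end of the path. The step comes with a -29.1 kcal/mol reaction energy in electronic energy between the minima at the two ends of the path at B3LYP-D3(BJ)/def2-SVP in the gas phase.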